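I start with what the forecaster could see. It had the two drawn structures, the list of bonds that change, the method and the medium. It had no number from the calculation.

The open chain is `C/[N:6]=[N:8]/[CH:1]=[CH:9]\O`. The ring is `C[N:6]1[N:8]=[CH:1][CH:9]1O`. I read the chain. N6 carries the methyl group and is doubly bonded to N8. N8 is singly bonded to C1. C1 is doubly bonded to C9, and C9 carries the hydroxyl group. The chain ends are N6 and C9. C9-N6 forms, so a ring of four atoms closes. In the same step N8-N6 drops to a single bond. C9-C1 drops to a single bond. C1-N8 rises to a double bond. One new bond, three bonds reshuffled. That much is plain from the drawings.

Now the forecast. The forecaster reasoned that the open chain would give up its conjugation on closing. It thought that the small ring should be costly to build. In the forecaster's view the lone pair on N6 next to the new nitrogen-nitrogen single bond would add repulsion. The forecaster held that the hydroxyl group would give up its link to the chain. It reasoned that the methyl group and the hydroxyl group might assist only slightly. From this the forecaster expected a high barrier. The forecaster argued that the cost should build up as the ring closes, so the saddle point should lie toward the product side. It expected the forming bond to be correspondingly short there, with the termini twisted.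

I turn to the calculation. I take geometry before energy. The saddle point has the four reacting atoms in a ring and shows a single imaginary frequency of 497i cm-1. As for the course of the path, the path has a single stage. The calculation gives C9-N6 measuring 2.13 Å at the transition state. For the closed ring it gives C9-N6 measuring 1.51 Å at the product end of the path.

How far along are the bonds? A convention is due here: charges are IAO charges and bond orders are Wiberg bond orders in the IAO basis, at B3LYP-D3(BJ)/def2-SVP. The calculation gives a bond order of 0.48 for C9-N6 at the transition state and a bond order of 1.22 for C9-C1. The other two bonds of the ring show a bond order of 1.52 for C1-N8 and a bond order of 1.40 for N8-N6. On the new bond, C9-N6 has covered 46% of the way to its product bond order.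

Do the chain ends polarise? The open chain has a charge of 0.13 e on C9 at the reactant end of the path and a charge of -0.17 e on N6. The saddle point has a charge of 0.14 e on C9 at the transition state and a charge of -0.19 e on N6.

Now the energies. I fix the convention: what follows is electronic energy at ωB97M-V/def2-TZVP on geometries from B3LYP-D3(BJ)/def2-SVP in the gas phase wherever nothing else is named, with each barrier counted from the minimum at the reactant end of the path. The calculation gives a barrier of 51.8 kcal/mol in electronic energy above the minimum at the reactant end of the path at ωB97M-V/def2-TZVP//B3LYP-D3(BJ)/def2-SVP in the gas phase. For the whole step it gives a reaction energy of 17.5 kcal/mol in electronic energy between the minima at the two ends of the path at ωB97M-V/def2-TZVP//B3LYP-D3(BJ)/def2-SVP in the gas phase.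

I go through the guesses one at a time. On the new bond at the saddle point: the blind forecast of 2.05 Å for C9-N6 at the transition state came out 0.08 Å too short, which counts as a hit. On where the saddle point lies along the path: the blind forecast that the transition state would be late does not hold: the saddle point is central. On the height of the climb: the blind forecast of 42.0 kcal/mol for the barrier in electronic energy above the minimum at the reactant end of the path at ωB97M-V/def2-TZVP//B3LYP-D3(BJ)/def2-SVP in the gas phase came out 9.8 kcal/mol too low.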